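Which bonds have to be made and broken, and between which named atoms, in the step `C[O:9][C@@H:4](C)[CH2:2]O>>C[O+:9]=[C-:4]C.O[CH3:2]`? By its class are meant the steps of two public data sets, computed anew, that share its pattern of bonds formed, broken and changed in order between the same elements. C2-H4 has to be made, and C4-H4 and C4-C2 have to be broken; O9-C4, a single bond in the reactant, rises to a double bond.

The reactant `C[O:9][C@@H:4](C)[CH2:2]O` is an open-chain molecule that is both an alcohol and an ether. Its backbone has three carbon atoms: C2, C4 and a methyl carbon. C2 is a methylene carbon that bears a hydroxyl group and is bonded to C4. C4 is the stereocentre of the molecule: it bears H4, a methyl group, O9 and C2. O9 is the oxygen of the methoxy group, bonded to its methyl carbon and to C4. Nothing in the reactant carries a formal charge, and the molecule holds no ring.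

The step has one reactant and two products. H4 leaves C4 and takes up its new place on C2, in the same step that separates C2 from C4. At the saddle point C2, C4 and H4 form a ring of three atoms, and O9-C4 lies outside it.

C2 now bears three hydrogens, the former H4 among them, beside its hydroxyl group: it is the carbon of methanol, `CO`. In the other product, `C[C-:4]=[O+:9]C`, C4 has two bonded neighbours, its methyl group and O9, and bears a formal negative charge; O9 bears a formal positive charge.

Counted from the minimum at the reactant end of the path: electronic energies, gas phase, geometries from B3LYP-D3(BJ)/def2-SVP throughout. -0.3 kcal/mol: by so much this step's barrier moves from B3LYP/def2-SVP, 78.1 kcal/mol, to B3LYP-D3(BJ)/def2-SVP, 77.8 kcal/mol. For that change the class's median is -0.3 kcal/mol over 223 steps computed alike; eight of ten lie between -0.6 kcal/mol and +0.2 kcal/mol; this step lies inside that span. Between B3LYP/def2-SVP and B3LYP-D3(BJ)/def2-SVP the class's median move is small, -0.3 kcal/mol: on a next step of this class computed alike it is the allowance that counts: 0.5 kcal/mol around the barrier at B3LYP/def2-SVP with the median added, as in eight of ten or more of these steps. For this step the sum is 77.8 kcal/mol and the barrier at B3LYP-D3(BJ)/def2-SVP 77.8 kcal/mol: 0.0 kcal/mol apart, within the allowance; without the median added the miss is 0.3 kcal/mol; this step is one of the 223 steps counted.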